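At the reactant end of the path every bond stands as drawn on the left of the reaction: `Cl[C:10]1=[C:4](C2CC2)[O:1][C:2](=[O:9])[C:7]1=[O:5]>>[O+:9]#[C-:2].Cl[C:10]([C:4](C1CC1)=[O:1])=[C:7]=[O:5]`. As drawn, from left to right, this step is a loss of carbon monoxide from a furan-2,3-dione to an alpha-oxoketene.

What is the reactant? It is `[O:9]=[C:2]1[O:1][C:4](C2CC2)=[C:10](Cl)[C:7]1=[O:5]`, a single molecule built on a five-membered ring. Going around that ring, the atoms are O1, C2, C7, C10 and C4, and C4 is joined back to O1. C2 carries the carbonyl oxygen O9, and C7 carries the carbonyl oxygen O5, so the two carbonyl carbons are neighbours, linked by C2-C7. The ring's carbon-carbon double bond joins C10 and C4.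

What sits on these atoms? C10 bears a chlorine atom. C4 bears a cyclopropyl group, attached through one carbon of its three-membered ring, and it also bears the ring oxygen O1. C2 and C7 carry only their carbonyl oxygens and their ring neighbours. No atom of the five-membered ring carries a hydrogen.

Which atoms leave? C2 and O9 go off as carbon monoxide, `[O+:9]#[C-:2]`. C2 is held in the ring by two single bonds, O1-C2 and C2-C7, and both of these break in the same step. The atom pair C2 and O9 stays joined: C2-O9 rises to a triple bond, and the product is drawn with a formal negative charge on C2 and a formal positive charge on O9.

What becomes of the remaining atoms? They open into a chain, O1, C4, C10, C7, O5. O1-C4 rises to a double bond, which makes C4 a carbonyl carbon. C10-C4 drops to a single bond. C7-C10 rises to a double bond, so C7 stands between two double bonds, one to C10 and one to O5.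

What does the larger product carry? It is `Cl[C:10]([C:4](C1CC1)=[O:1])=[C:7]=[O:5]`, the alpha-oxoketene. The chlorine atom has stayed on C10, and the cyclopropyl group has stayed on C4. C10 now stands between the ketene carbon C7 and the carbonyl carbon C4. The five-membered ring is gone, and the three-membered ring of the cyclopropyl group is the one ring left in this product.

How far a bond has come means the share that it has made of its change in Wiberg bond order between the path's two ends; energies are electronic, at B3LYP-D3(BJ)/def2-SVP, in the gas phase, counted from the minimum at the reactant end of the path. This step's barrier is 30.9 kcal/mol and its reaction energy +22.3 kcal/mol. At the saddle point O1-C2 measures 2.16 Å (bond order 0.19) and C2-C7 measures 2.18 Å (bond order 0.28).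

There the two breaking bonds have come 74% of their way on the mean; in its class, 158 steps computed alike, the median is 69% and eight of ten lie between 65% and 74%: this step lies at the upper edge of that span, within a point of its end. Cut in two at their median reaction energy, +18.8 kcal/mol, these steps part so: the less uphill half has its saddle points at a median of 67%, the other half at 72%: in this class the bonds have come less far at the saddle points of the less uphill steps; this step is of the more uphill half. Three classes computed alike, in the order of their median reaction energies, each with that median and with the median of how far the bonds have come at its saddle points: a diimide reduction of an alkyne, 67 steps: -89.5 kcal/mol, 15%; a ring closure of an alpha-diazoimine to a 1,2,3-triazole, 54 steps: -22.4 kcal/mol, 20%; this step's class, 158 steps: +18.8 kcal/mol, 69%. In 78 of every 100 steps of this step's class the bond that stands in O1-C2's place is further along at the saddle point than the one in C2-C7's, in 0 the other way round; in 22 the two are level or no call can be made; for this step no call can be made. Within 5 points of the median of this step's class: there lie eight of ten or more of its steps, and so much a next step of the class has to allow for; less far the less uphill that next step is.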